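`C[c:3]1[n:1][n:5][n:6](-c2ccccc2[N+](=O)[O-])[n:2]1`

A methyl group sits on C3 of the reactant `C[c:3]1[n:1][n:5][n:6](-c2ccccc2[N+](=O)[O-])[n:2]1`, and a substituted phenyl ring sits on N6. The phenyl ring carries a nitro group on the ring carbon next to the one bonded to N6. These two groups are the molecule's only substituents, and each stands on a different atom of the central heterocycle. That heterocycle is a tetrazole ring of five atoms, one carbon and four nitrogens. Going round it from the carbon, C3 is bonded to N1, N1 to N5, N5 to N6, N6 to N2, and N2 back to C3. N1, N5 and N2 carry no substituent. C3 and N6 are therefore linked on one side through N2 alone and on the other side through the pair N1 and N5.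

The reaction as drawn is `C[c:3]1[n:1][n:5][n:6](-c2ccccc2[N+](=O)[O-])[n:2]1>>C[C:3]#[N+:2][N-:6]c1ccccc1[N+](=O)[O-].[N:1]#[N:5]`. C3-N1 breaks and N6-N5 breaks, so the ring opens at two places and gives up N1 and N5 as one small molecule. N5-N1 rises to a triple bond in that fragment, which is dinitrogen, `N#N`. C3-N2 rises to a triple bond in the open chain that remains, in which N2 is still bonded to N6. This chain is the organic product `C[C:3]#[N+:2][N-:6]c1ccccc1[N+](=O)[O-]`, a nitrile imine, drawn with a positive formal charge on N2 and a negative formal charge on N6. The methyl group stays on C3, at one end of the chain. The phenyl ring stays on N6, at the other end, and its nitro group keeps its place on the ring carbon next to the one bonded to N6.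

A card of this reaction's class is counted over 39 reactions that we have computed ourselves, each with a path that joins its two ends; each is, as drawn, a loss of dinitrogen from a 2,5-disubstituted tetrazole to a nitrile imine; all of them have an acceptor group, an alkyl group or a substituted alkyl group as their varied group; the same holds of this reaction, which is not one of them. At ωB97M-V/def2-TZVP//B3LYP-D3(BJ)/def2-SVP in the gas phase, all energies are electronic; a barrier counts from the minimum at the reactant end of the path. Eight of ten barriers of the card lie between 45.7 kcal/mol and 52.9 kcal/mol; the median, 51.5 kcal/mol, is the estimate for this reaction. With each member left out in turn, the median of the others misses its barrier by 2.3 kcal/mol on the mean and comes within two kcal/mol for 79% of them. This reaction's barrier from the calculation itself is 42.1 kcal/mol. Against the card's middle eight tenths this barrier lies under the span's lower end. The estimate came out 9.4 kcal/mol too high, a miss larger than the card's mean error of 2.3 kcal/mol. At the saddle point, for C3-N1 eight of ten of the card's reactions have 1.78 Å to 1.83 Å; their median, the estimate, is 1.81 Å, and the calculation gives 1.76 Å, 0.05 Å from it; for N6-N5 eight of ten of the card's reactions have 2.13 Å to 2.26 Å; their median, the estimate, is 2.16 Å, and the calculation gives 2.20 Å, 0.04 Å from it. Judged by how far the bond changes have come, the transition state is late.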